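`CCC(=O)[C:1]#[N+:9][S-:2].C1C[C:6](=[O:8])CCO1`

The bonds to make are C1-O8 and S2-C6, in the reaction `CCC(=O)[C:1]#[N+:9][S-:2].C1C[C:6](=[O:8])CCO1>>CCC(=O)[C:1]1=[N:9][S:2][C:6]2(CCOCC2)[O:8]1`. None has to break. C1-O8 is new, and S2-C6 is new, so these are the two bonds I follow. O8-C6 is drawn double on the left and drops to a single bond on the right. C1-N9 is drawn triple on the left and double on the right. I keep those four bonds in front of me.

As drawn, from left to right, this step is a 1,3-dipolar cycloaddition of a nitrile sulfide to a carbonyl group.

Now the atoms, one partner at a time. In `CCC(=O)[C:1]#[N+:9][S-:2]` the chain runs C1, N9, S2. C1 carries a propanoyl group. N9 bears the formal plus charge and S2 bears the formal minus charge. The two ends of that chain are C1 and S2, and those are the atoms that take on new partners.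

The other partner, `[O:8]=[C:6]1CCOCC1`, is a six-membered ring with one ring oxygen and one ketone group. C6 is the ketone carbon and O8 is the ketone oxygen. The ring oxygen stays out of the change as drawn. So the pairing comes straight from the drawing: C1 goes to O8, and S2 goes to C6.

The drawn product `CCC(=O)[C:1]1=[N:9][S:2][C:6]2(CCOCC2)[O:8]1` has a five-membered ring that shares one atom with the six-membered ring. I walk around the new ring once to check it: C1, N9, S2, C6, O8, and back to C1. The atoms close up as they must.

Now I walk the path, and I fix my terms for that. The level is B3LYP-D3(BJ)/def2-SVP in the gas phase, the energies are given in electronic energy and a barrier is counted from the complex of the two partners, unless something else is named. By bond order is meant the Wiberg bond order in the IAO basis.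

I read C1 with O8, then S2 with C6. The point at 25% of the stretch of the path in which the bonds change has an electronic energy at B3LYP-D3(BJ)/def2-SVP in the gas phase of 10.4 kcal/mol above the complex of the two partners, with 2.28 Å for C1-O8 (bond order 0.08), 2.80 Å for S2-C6 (0.14).

Next I want the top of the climb. Where does the transition state lie? The transition state comes at 52% of the stretch of the path in which the bonds change.

How high is that saddle point? The calculation gives a barrier that comes to 14.5 kcal/mol in electronic energy above the complex of the two partners at B3LYP-D3(BJ)/def2-SVP in the gas phase. Beside it stands a barrier that comes to 15.1 kcal/mol in electronic energy above the complex of the two partners at ωB97M-V/def2-TZVP//B3LYP-D3(BJ)/def2-SVP in the gas phase.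

How far have the two forming bonds come by then? Early or late is judged here by the bond orders: on average the two forming bonds have come 34% of their way at the transition state (early under 40%, late over 60%), which makes it early; the place on the way, in per cent of the stretch, is a second measure.

I note the shape of the path. The path runs in one stage.

Now I go past the top and read C1 with O8 again, then S2 with C6. The point at 99% of the stretch of the path in which the bonds change has an electronic energy at B3LYP-D3(BJ)/def2-SVP in the gas phase of 13.1 kcal/mol below the complex of the two partners, with 1.39 Å for C1-O8 (bond order 1.00), 2.08 Å for S2-C6 (0.84).

From the point at 99% of that stretch the energy has 7.9 kcal/mol yet to fall to the minimum at the product end of the path. In the calculation the step has a reaction energy of -21.0 kcal/mol in electronic energy between the minima at the two ends of the path at B3LYP-D3(BJ)/def2-SVP in the gas phase. B3LYP-D3(BJ)/def2-SVP puts this step's reaction energy too high: on the same geometries ωB97M-V/def2-TZVP gives -31.0 kcal/mol.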